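`[Rh+2:7]<-1<-2<-3<-4(<-[n:6]5c(nc(NC)nc5-c5cccc[cH:3]5)[NH:4]c5ccc(-c6cnco6)cc5)(<-[cH]5[cH]4[cH]3[cH-]2[cH]51)[O:1]C(=[O:2])C(C)(C)C`

We begin with what stays the same on both sides of the step: the triazine ring sits on Rh7 through N6, and that ring keeps its methylamino group, its anilino group with H4 on the nitrogen, and the phenyl ring that carries C3. The anilino group in turn holds an oxazole at the far end of its benzene ring. Here is the whole step on the board: `[Rh+2:7]<-1<-2<-3<-4(<-[n:6]5c(nc(NC)nc5-c5cccc[cH:3]5)[NH:4]c5ccc(-c6cnco6)cc5)(<-[cH]5[cH]4[cH]3[cH-]2[cH]51)[O:1]C(=[O:2])C(C)(C)C>>[Rh+2:7]<-1<-2<-3<-45(<-[n:6]6c([NH:4]c7ccc(-c8ocnc8)cc7)nc(nc6-c6[c:3]5cccc6)NC)(<-[cH]5[cH]1[cH]2[cH-]4[cH]53)<-[O:1]=C(C(C)(C)C)[OH:2]`. The step is a carbon-hydrogen cleavage at rhodium in which a bound carboxylate takes the hydrogen. The ligands of Rh7 at the start include cyclopentadienyl and pivalate. Both energies and geometries are those of OrbMol v2 (a neural network potential). By the drawing, Rh7-C3 and H3-O2 form, and C3-H3 breaks. Look at the carboxylate: O1 sits on Rh7 in both drawings, O2 is the atom that ends up carrying the former H3, and a tertiary butyl group stays on the carboxyl carbon throughout. The phenyl ring hangs from the triazine carbon beside N6, and the new bond from Rh7 to C3 closes a ring through Rh7, N6 and C3.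

The drawing leaves several things open, and we put them as questions. Does C3 wait at a distance from Rh7 before H3 moves? It is not drawn, but at the start C3 is in contact with Rh7. Does H3 leave C3 early or late on its way to O2? What does H4 on the anilino nitrogen do relative to O1? And how much energy does all this take?

We take the metal and C3 first. Rh7-C3 stands at 2.20 Å at the saddle point, against 2.49 Å in the first minimum and 2.03 Å in the second minimum. At the saddle point the angle N6-Rh7-C3 is 77°, in the second minimum 79°. Now we follow the travelling hydrogen. In the first minimum C3-H3 is 1.09 Å, at the transition state 1.29 Å. At the transition state H3-O2 is 1.38 Å, in the second minimum 0.98 Å. The angle C3-H3-O2 is 164° at the transition state. Next come the two atoms that hold their ligands on the metal throughout. Rh7-N6 runs from 2.09 Å in the first minimum to 2.08 Å in the transition structure and to 2.08 Å in the second minimum. Rh7-O1 runs from 2.04 Å through 2.08 Å in the transition structure to 2.14 Å. The angle O1-Rh7-C3 is 103° in the transition structure. Finally we look at the anilino arm. The distance H4···O1 moves from 2.0 Å through 2.1 Å at the saddle point to 2.5 Å.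

Now we turn to the energies. OrbMol v2 approximates ωB97M-V/def2-TZVPD; a small network taught at that level on like steps corrected the electronic energies. The start is the form with one arm of the carboxylate free, and the cost of reaching it from the chelate is not counted. Energies are gas-phase electronic energy, measured from the starting minimum. On the board we write an activation barrier of 7.6 kcal/mol. The barrier is that of one starting conformer. The end lies 11.5 kcal/mol below the start, and beside it we note a return barrier of 19.1 kcal/mol. We keep the last caveats next to these numbers. Zero-point energy is not part of the electronic energies, while a hydrogen moves in this step. The whole is a singly charged cation, taken without a counterion. The other steps of the cycle were left out.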